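I start at the reactant end of the path, where every bond stands as drawn in one open chain. The step, with labels on the reacting atoms, is `FC(F)/[CH:4]=[CH:3]/[CH:2]=[CH:5]/COC[CH:1]=[CH2:9]>>FC(F)[C@H:4]1[CH2:9][C@H:1]2COC[C@H:5]2[CH:2]=[CH:3]1`. As drawn, from left to right, this step is an intramolecular Diels-Alder reaction.

I read the chain atom by atom. A difluoromethyl group stands on C4. C4 is double-bonded to C3, C3 is singly bonded to C2, and C2 is double-bonded to C5. That is my diene, and it runs from C4 to C5. From C5 a methylene, an oxygen and a second methylene lead on to C1. C1 is double-bonded to C9, a methylene end. That is the third reacting double bond, held in the same chain.

Now I commit to the bond changes. Two bonds form: C5-C1 and C4-C9. C2-C3 rises to a double bond. C5-C2 drops to a single bond. C3-C4 drops to a single bond. C1-C9 drops to a single bond. The oxygen and its two methylenes keep all their bonds. The drawn product holds a six-membered ring of carbons and a five-membered ring with the oxygen in it. The two rings share one carbon-carbon bond. The difluoromethyl group now stands on a ring carbon. That much I can settle by reading alone. The rest needs numbers.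

Two conventions come next. The level is B3LYP-D3(BJ)/def2-SVP in the gas phase, the energies are given in electronic energy and a barrier is counted from the minimum at the reactant end of the path, unless something else is named. By bond order is meant the Wiberg bond order in the IAO basis, by charge the IAO charge.

I look at C5-C1 and C4-C9 now. In the calculation, once 25% of the stretch of the path in which the bonds change lies behind, the electronic energy at B3LYP-D3(BJ)/def2-SVP in the gas phase has come to 12.1 kcal/mol above the minimum at the reactant end of the path; C5-C1 measures 2.49 Å (bond order 0.13), C4-C9 measures 2.45 Å (0.15).

Where does the transition state lie? The transition state comes at 44% of the stretch of the path in which the bonds change.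

How high does it stand? The calculation gives a 15.5 kcal/mol barrier above the minimum at the reactant end of the path, in electronic energy at B3LYP-D3(BJ)/def2-SVP in the gas phase. Beside it stands a 21.2 kcal/mol barrier above the minimum at the reactant end of the path, in electronic energy at ωB97M-V/def2-TZVP//B3LYP-D3(BJ)/def2-SVP in the gas phase.

How far have the two forming bonds come there? Early or late is judged here by the bond orders: on average the two forming bonds have come 34% of their way at the transition state (early under 40%, late over 60%), which makes it early; the place on the way, in per cent of the stretch, is a second measure. The path has a single stage.

I turn back to C5-C1 and C4-C9. In the computed path, once 77% of the stretch of the path in which the bonds change lies behind, the electronic energy at B3LYP-D3(BJ)/def2-SVP in the gas phase has come to 4.0 kcal/mol below the minimum at the reactant end of the path; C5-C1 measures 1.95 Å (bond order 0.77), C4-C9 measures 1.86 Å (0.83).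

From the point at 77% of that stretch the energy has 37.5 kcal/mol yet to fall to the minimum at the product end of the path. For the whole step I get a reaction energy of -41.5 kcal/mol between the minima at the two ends of the path, in electronic energy at B3LYP-D3(BJ)/def2-SVP in the gas phase.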